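`COC(=O)[C:5](C(C)=O)=[N+:7]=[N-:3].C[C:9]#[C:1]Br`

As drawn, the diazo carbon C5 of `COC(=O)[C:5](=[N+:7]=[N-:3])C(C)=O` carries a methyl ester group and an acetyl group, and it is joined to N7, which is joined to the terminal nitrogen N3. The partner `C[C:9]#[C:1]Br` is an alkyne with a methyl group on C9 and a bromine on C1. Two bonds form, C5-C1 and N3-C9. The product `COC(=O)[C@:5]1(C(C)=O)[N:7]=[N:3][C:9](C)=[C:1]1Br` holds a ring of five atoms: C5, N7, N3, C9 and C1. As drawn, from left to right, this step is a 1,3-dipolar cycloaddition of a diazo compound to an alkyne.

The forecaster reasoned that the two carbonyl groups would make the dipole stabilized and poor in electrons. It judged that the alkyne would be neither rich nor poor in electrons and would offer a mediocre orbital match. The forecaster expected C5 to surrender its conjugation with both carbonyl groups on the way to the product. It concluded that these costs should push the barrier up. For the overall energy, the forecaster reasoned that trading pi bonds for new single bonds should release a great deal of energy. It also thought that the weak nitrogen-nitrogen double bond and the lost conjugation at C5 should give back part of that gain.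

For the energies, what follows is electronic energy at ωB97M-V/def2-TZVP on geometries from B3LYP-D3(BJ)/def2-SVP in the gas phase wherever nothing else is named, with each barrier counted from the separated molecules. For this saddle point the calculation gives a barrier in electronic energy above the separated molecules at ωB97M-V/def2-TZVP//B3LYP-D3(BJ)/def2-SVP in the gas phase that comes to 27.2 kcal/mol. The blind forecast of 22.0 kcal/mol for the barrier in electronic energy above the separated molecules at ωB97M-V/def2-TZVP//B3LYP-D3(BJ)/def2-SVP in the gas phase was 5.2 kcal/mol too low. Across the whole step, the calculation arrives at a reaction energy of -42.9 kcal/mol in electronic energy between the separate, relaxed molecules of the two sides at ωB97M-V/def2-TZVP//B3LYP-D3(BJ)/def2-SVP in the gas phase. The blind forecast of -30.0 kcal/mol for the reaction energy in electronic energy between the separate, relaxed molecules of the two sides at ωB97M-V/def2-TZVP//B3LYP-D3(BJ)/def2-SVP in the gas phase was 12.9 kcal/mol too high.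

The barrier of this one saddle point can be quoted as several numbers, all of them correct. Across the levels of theory, the barrier in electronic energy above the separated molecules in the gas phase, always with the saddle point and the minima on both sides as optimised at B3LYP-D3(BJ)/def2-SVP, comes to 21.7 kcal/mol at B3LYP-D3(BJ)/def2-SVP, 30.0 kcal/mol at B3LYP/6-31G(d), 22.0 kcal/mol at PBE0-D3(BJ)/def2-SVP and 27.2 kcal/mol at ωB97M-V/def2-TZVP. Set against the geometry's own level, going from B3LYP-D3(BJ)/def2-SVP to B3LYP/6-31G(d)//B3LYP-D3(BJ)/def2-SVP, in electronic energy in the gas phase, raises the barrier, counted from the separated molecules, by 8.3 kcal/mol. For the remaining functional, going from B3LYP-D3(BJ)/def2-SVP to PBE0-D3(BJ)/def2-SVP//B3LYP-D3(BJ)/def2-SVP, in electronic energy in the gas phase, moves the barrier, counted from the separated molecules, by 0.4 kcal/mol, which counts as about the same.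

Continuum media come last, in four comparisons. In the opening one, going from the gas phase to a conductor-like polarizable continuum model of acetonitrile at B3LYP-D3(BJ)/def2-SVP, in electronic energy, moves the barrier, counted from the separated molecules, by 0.2 kcal/mol, which counts as about the same. With the other model of that solvent, going from the gas phase to the SMD (solvation model based on density) continuum model of acetonitrile at B3LYP-D3(BJ)/def2-SVP, in electronic energy, moves the barrier, counted from the separated molecules, by 0.5 kcal/mol, which counts as about the same. A change of solvent gives the third: going from the gas phase to a conductor-like polarizable continuum model of toluene at B3LYP-D3(BJ)/def2-SVP, in electronic energy, moves the barrier, counted from the separated molecules, by 0.1 kcal/mol, which counts as about the same. Finally, going from the gas phase to the SMD (solvation model based on density) continuum model of toluene at B3LYP-D3(BJ)/def2-SVP, in electronic energy, moves the barrier, counted from the separated molecules, by 0.1 kcal/mol, which counts as about the same.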